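`C[C:2]#[CH:4].N#CC[S:8][OH:3]`

Three bonds have to change: C2-H3 and C4-S8 must form, and O3-H3 must break. The reaction as drawn is `C[C:2]#[CH:4].N#CC[S:8][OH:3]>>C/[CH:2]=[CH:4]/[S@@:8](CC#N)=[O:3]`. The step drawn here, read from left to right, is a syn addition of a sulfenic acid to an alkyne over five centres, giving the vinyl sulfoxide. The alkyne, `[CH:4]#[C:2]C`, carries a methyl group on C2 and its terminal hydrogen on C4. The other partner, `N#CC[S:8][OH:3]`, has a cyanomethyl group on S8, and S8 is joined to O3, which holds H3. In the drawn product, `C/[CH:2]=[CH:4]/[S@:8](=[O:3])CC#N`, C2 bears the methyl group and the former H3, C4 bears S8, and S8 is doubly bonded to O3 and keeps its cyanomethyl group. C2-C4 is a triple bond in the alkyne and a double bond in the drawn product. S8 gains a bond to C4 and O3 gives up H3, so O3 is left attached to S8 alone. The new bond from C4 to S8 joins the two partners into one molecule. The reacting atoms are C2, C4, S8, O3 and H3; the methyl and cyanomethyl groups come through unchanged as drawn. The structures leave open how high the barrier is and how the changes of these bonds are timed.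

For the energies below, unless the sentence names something else, read every energy as electronic energy at B3LYP-D3(BJ)/def2-SVP in the gas phase and every barrier as measured from the complex of the two partners. By bond order is meant the Wiberg bond order in the IAO basis, by charge the IAO charge. The bonds to look at are C2-H3, C4-S8 and O3-H3. In the calculation, the point at 1% of the stretch of the path in which the bonds change has an electronic energy at B3LYP-D3(BJ)/def2-SVP in the gas phase of 11.7 kcal/mol above the complex of the two partners, with 1.91 Å for C2-H3 (bond order 0.07), 2.72 Å for C4-S8 (0.08), 0.99 Å for O3-H3 (0.78). Where does the transition state lie on this path? The transition state lies at 39% of the stretch of the path in which the bonds change. The structure there carries a barrier that comes to 23.1 kcal/mol in electronic energy above the complex of the two partners at B3LYP-D3(BJ)/def2-SVP in the gas phase. The same structure has a barrier that comes to 26.5 kcal/mol in electronic energy above the complex of the two partners at ωB97M-V/def2-TZVP//B3LYP-D3(BJ)/def2-SVP in the gas phase. How far have the three bonds moved at the transition state? At the transition state the three forming and breaking bonds stand, on average, at 41% of their change in bond order; under 40% counts as early and over 60% as late, so it is central; the per cent of the stretch measures something else, the place on the way. Do O3-H3 and C2-H3 change together or one after the other? Along the path O3-H3 and C2-H3 change together. For the two bonds to H3, at the transition state, O3-H3 and C2-H3 are about equally far along. At which places on the path do the three bonds reach the midpoint of their change? C2-H3 is half changed at 41% of the stretch of the path in which the bonds change, C4-S8 is half changed at 42% of that stretch, and O3-H3 is half changed at 41% of that stretch. Along the path the bonds change in one stage.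

The bonds to look at next are again C4-S8 and O3-H3, the one forming and the other breaking. The point at 74% of the stretch of the path in which the bonds change has an electronic energy at B3LYP-D3(BJ)/def2-SVP in the gas phase of 4.9 kcal/mol above the complex of the two partners, with 1.11 Å for C2-H3 (bond order 0.81), 2.09 Å for C4-S8 (0.73), 1.72 Å for O3-H3 (0.10). The path goes on beyond the point at 74% of that stretch: the energy there is still 18.9 kcal/mol above the minimum at the product end of the path. The step has a reaction energy that comes to -14.0 kcal/mol in electronic energy between the minima at the two ends of the path at B3LYP-D3(BJ)/def2-SVP in the gas phase.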